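Let us start from the drawing, `CCOC(=O)/[CH:5]=[CH:9]/[CH2:6][O:7][C:8](C)=[CH2:4]`. C5 carries the ethyl ester group and is double-bonded to C9. C9 is attached to the methylene C6, and C6 hangs on the ether oxygen O7. On the other side of O7 we find C8, which bears a methyl group and a double bond to the terminal methylene C4. So we have six atoms in a chain, C4, C8, O7, C6, C9, C5, with a double bond at each end of it.

Now the product, `CCOC(=O)[C@H:5]([CH2:4][C:8](C)=[O:7])[CH:9]=[CH2:6]`. C4-C5 forms, and O7-C6 breaks. C8-O7 rises to a double bond, giving the ketone, and C6-C9 rises to a double bond, giving the vinyl group. C4-C8 drops to a single bond, and C9-C5 drops to a single bond. C5 ends up as a stereocentre holding the ester group, the vinyl group and the methylene that leads to the ketone. At the saddle point the reacting atoms form a ring of six atoms, and the optimised structure there is a boat, with the ester carbonyl group s-cis to the C9-C5 bond.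

Before we write any energy on the board we fix our convention: the level is B3LYP-D3(BJ)/def2-SVP in the gas phase and the energies are given in electronic energy, unless something else is named; a barrier is counted from the reactant at its lowest located minimum.

The saddle point and the minima on both sides were optimised at that level alone, and every other level is a single point on those geometries. What do we want to know? How high is the barrier at the geometry's own level? What does each of the other levels make of the same step? And by how much does each one differ from the starting value?

We take the barriers one level after another, beginning with the two that share a functional name: the barrier in electronic energy above the reactant at its lowest located minimum in the gas phase, always with the saddle point and the minima on both sides as optimised at B3LYP-D3(BJ)/def2-SVP, comes to 30.1 kcal/mol at B3LYP-D3(BJ)/def2-SVP, 33.8 kcal/mol at B3LYP/6-31G(d), 36.9 kcal/mol at M06-2X/6-311+G(d,p), 33.8 kcal/mol at PBE0-D3(BJ)/def2-SVP, 33.0 kcal/mol at PBE0-D3(BJ)/def2-TZVP and 37.6 kcal/mol at ωB97X-D/def2-SVP.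

The reaction energies get their own corner of the board. At the geometry's own level the calculation returns a reaction energy of -16.5 kcal/mol in electronic energy between the separate, relaxed molecules of the two sides at B3LYP-D3(BJ)/def2-SVP in the gas phase. Next to it we write a reaction energy of -14.2 kcal/mol in electronic energy between the separate, relaxed molecules of the two sides at B3LYP/6-31G(d)//B3LYP-D3(BJ)/def2-SVP in the gas phase. Then comes a reaction energy of -17.2 kcal/mol in electronic energy between the separate, relaxed molecules of the two sides at M06-2X/6-311+G(d,p)//B3LYP-D3(BJ)/def2-SVP in the gas phase. The next pair of levels shares a functional name and differs in basis set, with a reaction energy of -17.4 kcal/mol in electronic energy between the separate, relaxed molecules of the two sides at PBE0-D3(BJ)/def2-SVP//B3LYP-D3(BJ)/def2-SVP in the gas phase and a reaction energy of -16.8 kcal/mol in electronic energy between the separate, relaxed molecules of the two sides at PBE0-D3(BJ)/def2-TZVP//B3LYP-D3(BJ)/def2-SVP in the gas phase. The remaining entry is a reaction energy of -18.5 kcal/mol in electronic energy between the separate, relaxed molecules of the two sides at ωB97X-D/def2-SVP//B3LYP-D3(BJ)/def2-SVP in the gas phase.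

Now the shifts in the barrier, in the same order. Set against B3LYP-D3(BJ)/def2-SVP, B3LYP/6-31G(d)//B3LYP-D3(BJ)/def2-SVP raises the barrier, counted from the reactant at its lowest located minimum, by 3.7 kcal/mol, both in electronic energy in the gas phase. Set against B3LYP-D3(BJ)/def2-SVP, M06-2X/6-311+G(d,p)//B3LYP-D3(BJ)/def2-SVP raises the barrier, counted from the reactant at its lowest located minimum, by 6.8 kcal/mol, both in electronic energy in the gas phase. Set against B3LYP-D3(BJ)/def2-SVP, PBE0-D3(BJ)/def2-SVP//B3LYP-D3(BJ)/def2-SVP raises the barrier, counted from the reactant at its lowest located minimum, by 3.7 kcal/mol, both in electronic energy in the gas phase. Set against B3LYP-D3(BJ)/def2-SVP, PBE0-D3(BJ)/def2-TZVP//B3LYP-D3(BJ)/def2-SVP raises the barrier, counted from the reactant at its lowest located minimum, by 2.9 kcal/mol, both in electronic energy in the gas phase. Set against B3LYP-D3(BJ)/def2-SVP, ωB97X-D/def2-SVP//B3LYP-D3(BJ)/def2-SVP raises the barrier, counted from the reactant at its lowest located minimum, by 7.5 kcal/mol, both in electronic energy in the gas phase.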